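`C[N@@H+:1]([O-:6])[C:9]#N`

Groups on the reacting atoms, as drawn: N1 bears a methyl group, one hydrogen, the oxygen O6 and a cyano group attached through its carbon C9, and the step reads `C[N@@H+:1]([O-:6])[C:9]#N>>C[NH:1][O:6][C:9]#N`. A class here gathers steps in which the same bonds change; in this step a carbon-oxygen bond forms and a carbon-nitrogen bond breaks; its fellow members are steps that start from one molecule, from a public data set, recomputed here. Of a structure only the changing bonds, and which of them have an atom in common, decide on membership; 10 non-hydrogen atoms is the largest member's size. Now the reactant in detail. It is one small molecule with two formal charges: N1 is positive and O6 is negative. O6 carries no hydrogen and no other group, and its single bond goes to N1. With four different substituents, N1 is a stereocentre, and the drawing gives it a defined configuration. C9 is triple-bonded to the cyano nitrogen and singly bonded to N1, which puts O6 and C9 on the same atom, one bond away from N1 each. The two bonds that change, O6-C9 and N1-C9, have C9 in common. In this one step O6-C9 forms and N1-C9 breaks, and the cyano group passes from N1 to O6. New in the product is the link through oxygen: O6 now bears the cyano group, N1 bears no carbon but the methyl carbon, and the formal charges are gone. Both barriers are electronic energies in the gas phase, counted from the minimum at the reactant end of the path, on geometries from B3LYP-D3(BJ)/def2-SVP. The barrier of this step: 18.9 kcal/mol at M06-2X/def2-TZVP; 18.5 kcal/mol at ωB97M-V/def2-TZVP; the move, -0.4 kcal/mol. In its class, 145 steps computed alike, the same change comes to -2.1 kcal/mol in the median and to between -3.2 kcal/mol and +0.1 kcal/mol in eight of ten: this step lies inside that span. Here the allowance outweighs the class's median move, -2.1 kcal/mol; what carries over to a next step computed alike is the barrier at M06-2X/def2-TZVP plus the class's median, with an allowance of 2.2 kcal/mol, as an estimate of the barrier at ωB97M-V/def2-TZVP: of the steps counted, eight of ten or more bear that out. Two distances for this step: 0.4 kcal/mol between its barriers at M06-2X/def2-TZVP and at ωB97M-V/def2-TZVP as they stand, 1.7 kcal/mol once the median is added (16.8 kcal/mol): the latter is within the allowance; for this one step adding the median widens the miss. This step belongs to the 145 steps counted.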